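Which groups sit on or next to the reacting atoms? In `CO[C:2]1=[C:6](c2ncco2)[CH2:9][N:4]=[N:8][CH2:5]1`, C2 bears a methoxy group through its oxygen. C6, its partner in the drawn carbon-carbon double bond, bears an oxazole ring, joined through the ring carbon that lies between the oxazole nitrogen and the oxazole oxygen. C9 and C5 are methylene carbons with two hydrogens each. C9 is the neighbour of C6, so the oxazole ring stands one atom away from it; C5 is the neighbour of C2, so the methoxy group stands one atom away from that carbon. N4 and N8 carry no group at all.

What ring holds these atoms? Going round, it reads C2, C6, C9, N4, N8, C5 and back to C2: six atoms, four carbons and two adjacent nitrogens. It holds one double bond between carbons and one between nitrogens.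

What does the whole step look like? As drawn, it is `CO[C:2]1=[C:6](c2ncco2)[CH2:9][N:4]=[N:8][CH2:5]1>>CO[C:2]([C:6](c1ncco1)=[CH2:9])=[CH2:5].[N:4]#[N:8]`. As drawn, from left to right, this step is a retro-Diels-Alder loss of dinitrogen from a 3,6-dihydropyridazine to a diene.

Which bonds are lost? C9-N4 breaks, and C5-N8 breaks. These are the two links between the nitrogen pair and the carbon framework, and with them the ring opens. No new link between atoms appears anywhere in the step; every other change is a change of bond order.

What becomes of the remaining ring bonds? C9-C6 rises to a double bond, and C2-C5 rises to a double bond. C6-C2 drops to a single bond. N8-N4 goes from a double bond to the triple bond of the departing `N#N`.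

Where do the groups end up? In the diene `[CH2:5]=[C:2](OC)[C:6](=[CH2:9])c1ncco1`, C5 and C9 are the two methylene ends, and each still carries its two hydrogens. C2 and C6 are the inner carbons, joined by the single bond, and they keep the methoxy group and the oxazole ring. None of the bonds inside those two groups changes.

Are the two breaking bonds alike as drawn? They differ in their surroundings: C9-N4 lies on the side of the oxazole ring, and C5-N8 lies on the side of the methoxy group.

How far a bond has come means the share that it has made of its change in Wiberg bond order between the path's two ends; energies are electronic, at B3LYP-D3(BJ)/def2-SVP, in the gas phase, counted from the minimum at the reactant end of the path. The step has a barrier of 10.5 kcal/mol and a reaction energy of -33.2 kcal/mol. The saddle point has C9-N4 at 1.70 Å (bond order 0.68) and C5-N8 at 1.98 Å (bond order 0.51).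

38%: so far, on the mean, the two breaking bonds have come at the saddle point; over 274 steps of the class, computed alike, the median is 38%, and the middle eight tenths run from 35% to 41%: this step lies inside that span. Halved at the median of their reaction energies, -31.5 kcal/mol, these steps show a median of 38% at the saddle points of the more downhill half and of 39% in the other half: within a point of each other: in this class the two halves do not part; this step is of the more downhill half. Its class beside two others computed alike, in the order of their median reaction energies; each gives that median and the median of how far the bonds have come at the saddle points: this step's own class, 274 steps: -31.5 kcal/mol, 38%; 45 steps of the kind a 1,3-dipolar cycloaddition of an azimine to an alkene: -26.9 kcal/mol, 39%; 143 steps of the kind a [2+2] cycloreversion of a beta-lactone to a ketene and a carbonyl compound: +25.4 kcal/mol, 62%. On a next step of this step's class allow for 3 points to either side of the class's median: eight of ten or more of its steps lie within that. With the geometries unchanged, a better level, ωB97M-V/def2-TZVP, gives this step a reaction energy of -39.5 kcal/mol. At ωB97M-V/def2-TZVP the median reaction energy for this step's class would be about -36 kcal/mol in place of -31.5 kcal/mol.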